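Question: which molecules stand on the two sides of this step, and which bonds, between which labelled atoms, are gone or new on the product side?

As drawn, the step is `COc1ccccc1[C@:8]1(C)[CH2:6][N:3](C)[C:5]1=O>>COc1ccccc1[C:8](C)=[CH2:6].C[N:3]=[C:5]=O`. C8 carries a methyl group and an aryl ring with a methoxy group ortho to the link, C6 carries two hydrogens, N3 carries a methyl group, and C5 carries the carbonyl oxygen.

The step drawn here, read from left to right, is a [2+2] cycloreversion of a beta-lactam to an alkene and an isocyanate.

The reactant side is one molecule, `COc1ccccc1[C@:8]1(C)[CH2:6][N:3](C)[C:5]1=O`, with a ring of four atoms. C8 is its one stereocentre, a quaternary carbon, and the alkene on the product side has no stereocentre. The product side is two molecules: the alkene `C=C(C)c1ccccc1OC` and the isocyanate `CN=C=O`, which is methyl isocyanate.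

Two bonds break, both in the ring and opposite each other: C8-C5, between the quaternary carbon and the carbonyl carbon, and C6-N3, between the methylene carbon and the amide nitrogen. No pair of atoms that was apart in the reactant is bonded in the products. What is new on the product side is two double bonds. C8-C6 rises to a double bond, with C6 as the methylene end of the alkene and the methyl group and the aryl ring both on C8. N3-C5 rises to a double bond, and C5 then stands between two double bonds, one to N3 and one to its oxygen.

Both reaction energies are taken between the separate, relaxed molecules of the two sides, the reactant side's energy being taken off the product side's; in this class one molecule becomes two; everything here is at B3LYP-D3(BJ)/def2-SVP in the gas phase, the geometries and harmonic frequencies too; each species counts as an ideal gas at 1 atm, 298.15 K; what is called the entropy term is minus the temperature times the change of entropy: plus where entropy is lost, minus where it is gained. In electronic energy the reaction energy is 19.6 kcal/mol, in free energy 1.6 kcal/mol: this step's correction comes to -18.0 kcal/mol. The entropy term, taken alone, is -15.2 kcal/mol: parting one molecule into two turns vibration into translation and rotation; beside the entropy term stands -2.8 kcal/mol of zero-point energy and thermal enthalpy. Across all classes, over 8,900 computed steps in which one molecule becomes two (none larger than 27 non-hydrogen atoms), the median of the corrections is -15.2 kcal/mol and four in five fall between -17.1 kcal/mol and -13.4 kcal/mol; so the rule by the count of molecules reads, for a step of no known class: its electronic reaction energy less 15.2 kcal/mol, with 1.9 kcal/mol as the margin. The margin is too narrow for some kinds of splitting, though, which take off about 18 kcal/mol. -16.8 kcal/mol is the median correction of 46 counted steps of this one class; four in five of them lie from -17.9 kcal/mol to -16.2 kcal/mol; this step's own correction lies under that range. The reaction energy in free energy of a further step of this class is estimated as its electronic reaction energy less 16.8 kcal/mol, the margin being 1.1 kcal/mol, which is that range's greatest distance from the median and holds at least four in five of the counted corrections; it is the correction's spread that the margin measures: how accurate the reaction energy is at this level is another matter. On this step, by the count of molecules alone, 19.6 kcal/mol less 15.2 kcal/mol gives 4.4 kcal/mol, which lies 2.8 kcal/mol from the computed 1.6 kcal/mol: outside the count's margin of 1.9 kcal/mol. The class's rule on this step: 19.6 kcal/mol less 16.8 kcal/mol gives 2.8 kcal/mol, which lies 1.2 kcal/mol from the computed 1.6 kcal/mol, outside the class's margin of 1.1 kcal/mol; of the two the class's rule lands nearer.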